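For the step `CS(=O)(=O)[N:3]=[N+:9]=[N-:8].CN(C)[CH:1]=[CH2:5]>>CN(C)[C@H:1]1[N:8]=[N:9][N:3](S(C)(=O)=O)[CH2:5]1`, how high is the barrier at each of three levels of theory, and what does each change of level do to that number?

Two bonds have to be made, N3-C5 and N8-C1. No bond has to be cut entirely as drawn: C1-C5 drops to a single bond, and N3-N9 drops to a single bond too. N8, the end atom of the azide chain, goes to C1, the carbon that carries the dimethylamino group. N3, the nitrogen that carries the methanesulfonyl group, goes to the methylene end C5. N9 stands between N3 and N8, so the product holds a ring of five atoms: C1, N8, N9, N3 and C5.

The step drawn here, read from left to right, is a 1,3-dipolar cycloaddition of an azide to an alkene.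

The saddle point of this step, where the reacting atoms form a ring of five atoms, and the minima on both sides were optimised at B3LYP-D3(BJ)/def2-SVP in the gas phase. Two further levels, M06-2X/6-311+G(d,p) and PBE0-D3(BJ)/def2-SVP, enter as single points on those same geometries. What does going to each of them do to the barrier? How high is the barrier at each level? And what reaction energy belongs to each?

For the numbers that now come, unless something else is named, barriers are counted from the separated molecules and given in electronic energy, in the gas phase, at B3LYP-D3(BJ)/def2-SVP. Take first the level that carries another basis set. Set against B3LYP-D3(BJ)/def2-SVP, M06-2X/6-311+G(d,p)//B3LYP-D3(BJ)/def2-SVP raises the barrier, counted from the separated molecules, by 6.5 kcal/mol; both barriers are in electronic energy in the gas phase. Next comes the level that shares its basis set with the geometry's own level. Set against B3LYP-D3(BJ)/def2-SVP, PBE0-D3(BJ)/def2-SVP//B3LYP-D3(BJ)/def2-SVP raises the barrier, counted from the separated molecules, by 1.1 kcal/mol; both barriers are in electronic energy in the gas phase.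

With both shifts told, the barriers themselves can stand in a row, the geometry's own level at its head. Level after level on the same structures (the saddle point and the minima on both sides, from B3LYP-D3(BJ)/def2-SVP), the barrier in electronic energy above the separated molecules in the gas phase reads 11.5 kcal/mol at B3LYP-D3(BJ)/def2-SVP, 18.0 kcal/mol at M06-2X/6-311+G(d,p) and 12.6 kcal/mol at PBE0-D3(BJ)/def2-SVP.

The last question concerns the whole step, from the separate azide and alkene on the left to the five-membered ring on the right. The calculation gives a reaction energy that comes to -25.0 kcal/mol in electronic energy between the separate, relaxed molecules of the two sides at B3LYP-D3(BJ)/def2-SVP in the gas phase. Beside it stands a reaction energy that comes to -29.9 kcal/mol in electronic energy between the separate, relaxed molecules of the two sides at M06-2X/6-311+G(d,p)//B3LYP-D3(BJ)/def2-SVP in the gas phase. The third entry is a reaction energy that comes to -31.8 kcal/mol in electronic energy between the separate, relaxed molecules of the two sides at PBE0-D3(BJ)/def2-SVP//B3LYP-D3(BJ)/def2-SVP in the gas phase.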